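`[CH:3]#[CH:1].c1ccc(O[BH:9]Oc2ccccc2)cc1>>c1ccc(O[B:9](Oc2ccccc2)[CH:3]=[CH2:1])cc1`

`[CH:3]#[CH:1].C1CC1O[BH:9]OC1CC1>>C1CC1O[B:9](OC1CC1)[CH:3]=[CH2:1]`

Read from left to right, both reactions drawn here are of one class: each is a hydroboration of an alkyne by a free monomeric borane, boron and hydrogen adding to one side over four centres.

What stays the same in both reactions is the alkyne and the set of bonds that change. The alkyne is ethyne: C1 and C3 are joined by a triple bond, and each carries one hydrogen of its own. The other molecule in each reaction has a boron atom, B9, with three bonds: one to the hydrogen H9 and two to oxygen atoms. C3-B9 forms, C1-H9 forms, and B9-H9 breaks. C3-C1 goes from the triple bond of the alkyne to the double bond of the product.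

The one change lies on the oxygens. In the phenyl member each oxygen carries a phenyl group, a benzene ring of six carbons. In the cyclopropyl member each oxygen carries a cyclopropyl group, a saturated ring of three carbons. Each boron molecule therefore holds two copies of the changed group. The group stands on neither B9 nor any other atom that gains or loses a bond: its ring carbon is bonded to oxygen, and that oxygen is bonded to B9, which puts this carbon two bonds from B9.

Each product has a vinyl group on B9. C3 carries B9 and one hydrogen, and C1 carries the former H9 and its own hydrogen. Both oxygens stay on B9 with their groups, phenyl in the product of the phenyl member and cyclopropyl in the product of the cyclopropyl member.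

All barriers here come from one level, B3LYP-D3(BJ)/def2-SVP, in the gas phase; a gap is called only where it is larger than 1.0 kcal/mol; a barrier means, for both members, the height above the separated molecules; one set of geometries, from B3LYP-D3(BJ)/def2-SVP, serves both kinds of energy, and the harmonic frequencies come from there too; a free energy here means 298.15 K and an ideal gas at 1 atm for every molecule; two freely moving molecules have become one body at the saddle point, which trades translation and rotation for vibration, and the free energy counts this trade where the electronic energy does not.

In electronic energy one finds a barrier of 22.9 kcal/mol for the phenyl member and of 29.6 kcal/mol for the cyclopropyl member, a gap of 6.7 kcal/mol with the phenyl member as the lower.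

In free energy the calculation gives 34.5 kcal/mol for the phenyl member and 40.9 kcal/mol for the cyclopropyl member, a gap of 6.4 kcal/mol with the phenyl member as the lower.

From electronic energy to free energy the phenyl member's barrier moves by +11.6 kcal/mol and the cyclopropyl member's by +11.3 kcal/mol; with its sign, as the cyclopropyl member's barrier less the phenyl member's, the gap reads +6.7 kcal/mol and then +6.4 kcal/mol: a move of 0.3 kcal/mol.

Taking the counted pairs of the class together, 37 pairs of 43 reactions, 12.0 kcal/mol is the median size of a barrier's move and 0.6 kcal/mol that of a gap's; eight of ten gaps move by 1.3 kcal/mol or less; of the 30 pairs whose gap is called in electronic energy, the order in free energy is the same in 30, the reverse in none and too close to call in none; this pair is one of those counted.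

Where a further pair of the class comes in, carry the gap over from electronic energy to free energy unchanged and allow 1.3 kcal/mol, which covers eight cases of ten; the barriers themselves move at least twice as far: 12.0 kcal/mol in the median against 0.6 kcal/mol; what is counted is what the change of the kind of energy does to a pair's gap, not the error of the harmonic treatment.

The gap of this pair moves by 0.3 kcal/mol, which lies within the 1.3 kcal/mol that covers eight cases of ten; and the order stands: the lower barrier is the phenyl member's in electronic energy and in free energy.

How often such an estimate holds was counted on some computed cases of the class; for further cases it may hold less often.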